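Let us put the step on the board: `O=[N+]([O-])/[CH:1]=[CH:9]/[CH:2]=[CH2:5].N#C[C:4]#[C:6]C#N>>N#C[C:4]1=[C:6](C#N)[C@H:1]([N+](=O)[O-])[CH:9]=[CH:2][CH2:5]1`. Two bonds have to be made, C5-C4 and C1-C6, and no bond has to be broken outright. C5 is the methylene end of the chain, C1 is the carbon that carries the nitro group, and C4 and C6 each carry a cyano group. Other bonds change as drawn. C4-C6 drops from a triple to a double bond. C9-C1 drops to a single bond, C5-C2 drops to a single bond, and C2-C9 rises to a double bond. The new ring of the product has six atoms: C1, C9, C2, C5, C4 and C6. The step drawn here, read from left to right, is a Diels-Alder reaction with an alkyne as the dienophile.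

We locate the saddle point, where the reacting atoms form a ring of six atoms, and we optimise it and the minima on both sides at B3LYP-D3(BJ)/def2-SVP. Every other level here is a single point on those geometries. How high does the saddle point stand above the separated molecules? What energy lies between the two sides? And what do two other levels give for these two quantities?

Here the level is B3LYP-D3(BJ)/def2-SVP in the gas phase, energies are told in electronic energy and a barrier is measured from the separated molecules, save where something else is named. For the climb to the saddle point the calculation gives a 16.1 kcal/mol barrier in electronic energy above the separated molecules at B3LYP-D3(BJ)/def2-SVP in the gas phase. Between the two sides we read a -61.6 kcal/mol reaction energy in electronic energy between the separate, relaxed molecules of the two sides at B3LYP-D3(BJ)/def2-SVP in the gas phase.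

What does the saddle point cost on those same geometries? We take the names in turn, and the first answer is a 20.6 kcal/mol barrier in electronic energy above the separated molecules at M06-2X/def2-TZVP//B3LYP-D3(BJ)/def2-SVP in the gas phase. In electronic energy in the gas phase, the change from B3LYP-D3(BJ)/def2-SVP to M06-2X/def2-TZVP//B3LYP-D3(BJ)/def2-SVP raises the barrier, counted from the separated molecules, by 4.5 kcal/mol. The two sides come out with a -61.6 kcal/mol reaction energy in electronic energy between the separate, relaxed molecules of the two sides at M06-2X/def2-TZVP//B3LYP-D3(BJ)/def2-SVP in the gas phase.

Then we ask the same two questions once more. On the same geometries the saddle point now carries a 22.4 kcal/mol barrier in electronic energy above the separated molecules at ωB97X-D/def2-TZVP//B3LYP-D3(BJ)/def2-SVP in the gas phase. In electronic energy in the gas phase, the change from B3LYP-D3(BJ)/def2-SVP to ωB97X-D/def2-TZVP//B3LYP-D3(BJ)/def2-SVP raises the barrier, counted from the separated molecules, by 6.3 kcal/mol. For the two sides we read a -63.7 kcal/mol reaction energy in electronic energy between the separate, relaxed molecules of the two sides at ωB97X-D/def2-TZVP//B3LYP-D3(BJ)/def2-SVP in the gas phase.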